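`C[N:8](O)/[C:3](O)=[N:7]\[CH2:4]C`

A: At the saddle point of this step the reacting atoms form a ring of four atoms, C3, N7, C4 and N8, and the reaction as drawn is `C[N:8](O)/[C:3](O)=[N:7]\[CH2:4]C>>C[N:8](O)[CH2:4]C.O[C:3]#[N:7]`.

B: What changes among those four atoms?

A: In the reactant, C4, the methylene end of the ethyl group, stands on N7. In the product `C[CH2:4][N:8](C)O` it stands on N8. C4-N8 forms, while C4-N7 and N8-C3 break. That leaves `[N:7]#[C:3]O`, where C3 and N7 are drawn with a triple bond; in the reactant they are drawn with a double bond.

B: Where do the structures of the path come from?

A: The saddle point and the minima on both sides were optimised at B3LYP-D3(BJ)/def2-SVP in the gas phase. Every other level is a single point on those structures.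

B: Then two questions are open. How high is the barrier at each level, and how far apart are the numbers?

A: Energies are given in electronic energy at B3LYP-D3(BJ)/def2-SVP in the gas phase, unless something else is named, and a barrier is counted from the minimum at the reactant end of the path. For this step, the calculation arrives at a barrier in electronic energy above the minimum at the reactant end of the path at B3LYP-D3(BJ)/def2-SVP in the gas phase that comes to 83.5 kcal/mol.

B: And the single points?

A: One of them brings a barrier in electronic energy above the minimum at the reactant end of the path at M06-2X/def2-TZVP//B3LYP-D3(BJ)/def2-SVP in the gas phase that comes to 87.8 kcal/mol. The other brings a barrier in electronic energy above the minimum at the reactant end of the path at ωB97M-V/def2-TZVP//B3LYP-D3(BJ)/def2-SVP in the gas phase that comes to 85.6 kcal/mol.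

B: Now the two ends of the path. What separates them?

A: The optimised minima are separated by a reaction energy in electronic energy between the minima at the two ends of the path at B3LYP-D3(BJ)/def2-SVP in the gas phase that comes to 23.2 kcal/mol. Next comes a reaction energy in electronic energy between the minima at the two ends of the path at M06-2X/def2-TZVP//B3LYP-D3(BJ)/def2-SVP in the gas phase that comes to 20.2 kcal/mol. The remaining single point has a reaction energy in electronic energy between the minima at the two ends of the path at ωB97M-V/def2-TZVP//B3LYP-D3(BJ)/def2-SVP in the gas phase that comes to 20.6 kcal/mol.

B: Back to the barrier. What is the shift against the level of the geometry, taking the single points in the same order?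

A: Going from B3LYP-D3(BJ)/def2-SVP to M06-2X/def2-TZVP//B3LYP-D3(BJ)/def2-SVP, in electronic energy in the gas phase, raises the barrier, counted from the minimum at the reactant end of the path, by 4.2 kcal/mol.

B: And for the remaining single point?

A: Going from B3LYP-D3(BJ)/def2-SVP to ωB97M-V/def2-TZVP//B3LYP-D3(BJ)/def2-SVP, in electronic energy in the gas phase, raises the barrier, counted from the minimum at the reactant end of the path, by 2.0 kcal/mol.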